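`CC(C)[C:8]1=[C:5](Cl)[C:1](=[O:3])[C:6](=[O:4])[O:9]1`

The single change between the two structures is the group on C8: isopropyl in `CC(C)[C:8]1=[C:5](Cl)[C:1](=[O:3])[C:6](=[O:4])[O:9]1`, 3-chlorophenyl in `[O:4]=[C:6]1[O:9][C:8](c2cccc(Cl)c2)=[C:5](Cl)[C:1]1=[O:3]`. The rest of the ring is common to both: C5 carries the chlorine, C1 and C6 carry the carbonyl oxygens O3 and O4, and O9 bridges C6 and C8. In the step, two bonds break, O9-C6 and C6-C1, and C6 departs with O4 as carbon monoxide. The ring opens to a chain in which O9-C8 rises to a double bond, C1-C5 rises to a double bond and C5-C8 drops to a single bond, while in the carbon monoxide C6-O4 rises to a triple bond. C8 keeps its three neighbours, and both of its ring bonds change order. The varied group therefore stands directly on an atom of the reacting ring, and O9, one end of a breaking bond, is attached to that same atom.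

This leaves several questions open. How high is the barrier in each member? How far have the two breaking bonds come at each transition state, and which of them is further along? Where does each step end?

Unless something else is named, an energy here is an electronic energy at ωB97M-V/def2-TZVP on geometries from B3LYP-D3(BJ)/def2-SVP in the gas phase, and a barrier is counted from the reactant at its lowest located minimum. On the barrier, going from the isopropyl member to the 3-chlorophenyl member raises the barrier in electronic energy above the reactant at its lowest located minimum at ωB97M-V/def2-TZVP//B3LYP-D3(BJ)/def2-SVP in the gas phase by 1.6 kcal/mol, from 31.0 kcal/mol to 32.6 kcal/mol.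

O9 is bonded to C8, and the next bond to ask about is O9-C6, then C6-C1. Bond orders are Wiberg bond orders in the IAO basis, at B3LYP-D3(BJ)/def2-SVP. Turning to these two bonds in the saddle-point structures, the two members are about the same in the O9-C6 distance, the C6-C1 distance, the mean share of their change in bond order that the two breaking bonds have made and the synchronicity, all at the transition state. Within the 3-chlorophenyl member, O9-C6 is further along than C6-C1 at the transition state of the 3-chlorophenyl member. As for the position of the saddle point along the path, the transition state is late in both members.

The isopropyl step ends in carbon monoxide and `CC(C)C(=O)C(Cl)=C=O`, and the calculation places there a reaction energy for the isopropyl member of 19.0 kcal/mol in electronic energy between the separate, relaxed molecules of the two sides at ωB97M-V/def2-TZVP//B3LYP-D3(BJ)/def2-SVP in the gas phase. The 3-chlorophenyl step ends in carbon monoxide and `O=C=C(Cl)C(=O)c1cccc(Cl)c1`, and it shows a reaction energy for the 3-chlorophenyl member of 20.0 kcal/mol in electronic energy between the separate, relaxed molecules of the two sides at ωB97M-V/def2-TZVP//B3LYP-D3(BJ)/def2-SVP in the gas phase.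

For the method that supplied the geometries, the barrier in electronic energy above the reactant at its lowest located minimum at B3LYP-D3(BJ)/def2-SVP in the gas phase for the 3-chlorophenyl member, 34.9 kcal/mol, is higher than that for the isopropyl member, 30.7 kcal/mol.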